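In `C[C:4]#[N+:2][C-:3](F)[CH:7]=[CH2:9]>>C[C:4]1=[N:2][C:3](F)=[CH:7][CH2:9]1`, a methyl group sits on C4, and a fluorine atom and a vinyl group sit on C3. The step drawn here, read from left to right, is a 1,5-electrocyclisation of a C-vinyl nitrile ylide. The reactant is an open chain that runs from the methyl carbon through C4, N2 and C3 to C7 and C9, with the fluorine atom as a branch at C3. C4 is triply bonded to N2, and N2 carries a formal positive charge. N2 is singly bonded to C3, and C3 carries a formal negative charge. Neither C4 nor C3 bears a hydrogen atom. C7 bears one hydrogen atom and is doubly bonded to C9, the methylene end of the vinyl group, which bears two. The reacting ends of the chain are C4 and C9. C4-C9 is the one new bond, and no bond breaks. C7-C9 drops to a single bond, and C3-C7 rises to a double bond. The triple bond between C4 and N2 is drawn as a double bond in the product, and neither formal charge remains there. The product `C[C:4]1=[N:2][C:3](F)=[CH:7][CH2:9]1` is a neutral five-membered ring of N2 and four carbon atoms. In this ring, C4 bears the methyl group and a double bond to N2, C3 bears the fluorine atom and a double bond to C7, and C9 is a ring methylene group joined to C4 and C7. Geometries from B3LYP-D3(BJ)/def2-SVP; on them electronic energies in the gas phase, barriers from the reactant at its lowest located minimum. The barrier of this step: 13.2 kcal/mol at B3LYP/def2-SVP; 11.6 kcal/mol at B3LYP-D3(BJ)/def2-SVP; the move, -1.6 kcal/mol. The 39 steps of its class computed alike show -0.8 kcal/mol in the median for that change, eight of ten between -1.5 kcal/mol and -0.2 kcal/mol: this step lies under the lower end of that span. What to allow for on a next step of this class computed alike: 0.7 kcal/mol around the barrier at B3LYP/def2-SVP with the class's median added, as in eight of ten or more of these steps. For this step the sum did not come within the allowance: 12.4 kcal/mol, 0.8 kcal/mol from its barrier at B3LYP-D3(BJ)/def2-SVP; with nothing added the two barriers lie 1.6 kcal/mol apart; this step is itself among the 39 steps counted.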